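On seeing `C12CC[N:4](CC1)C[C@@H]2Cc1cc2c(s1)cccc2.C=C[CH2:2][Br:1]>>C=C[CH2:2][N@+:4]12CC[C@H](CC1)[C@@H](Cc1cc3ccccc3s1)C2.[Br-:1]` the forecaster thought that charge would have to separate with nothing nearby to stabilise it. As drawn, the step is a displacement of halide from an alkyl halide by a tertiary amine. As drawn, N4 bears three carbon arms of a bicyclic cage, and C2 is a methylene carbon that bears Br1 and a vinyl group. The new bond is N4-C2, C2-Br1 breaks, and the products are a cation with a formal positive charge on N4 and bromide. A benzothiophene group hangs by a methylene link from a cage carbon, and that cage carbon is joined to a methylene carbon bonded to N4.

The forecaster expected the separating charges to stay held together by attraction. The cage should tie back the arms on N4 and leave its lone pair exposed. The forecaster judged that nitrogen to be unusually nucleophilic for a tertiary amine. The substituent with the benzothiophene group was expected to hinder attack only slightly. Its polarisable ring system might offer some stabilisation to the developing charge. The vinyl group should ease the displacement by overlap with the p-type orbital at C2. Bromide was expected to be a good leaving group with a weak bond to carbon. The forecaster concluded that these features should lower the barrier. The forecaster reasoned that C2-Br1 would have to stretch before the charge separation paid off. The forecaster also reasoned that the strong nucleophile and the allylic system would leave the forming N4-C2 bond long.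

Both geometries and energies were computed with the neural network potential OrbMol v2. The scale is gas-phase electronic energy, from the complex of the two partners, save where noted. For this displacement the calculation arrives at a barrier that comes to 24.1 kcal/mol. The blind guess of 15.0 kcal/mol for the barrier was 9.1 kcal/mol too low. The barrier belongs to a single starting conformer.

The next question is the look of the saddle point. GFN2-xTB supplied the Wiberg bond orders and the charges. Around C2 the computed structure shows a bond order of 0.35 for N4-C2 at the saddle point and a bond order of 0.45 for C2-Br1. The geometry at C2 shows N4-C2-Br1 at 165° at the saddle.

Then come the distances. The bromine side of C2 shows a C2-Br1 distance of 1.96 Å at the reactant end, against a C2-Br1 distance of 2.55 Å in the transition state. The guess of 2.50 Å for C2-Br1 lay 0.05 Å too short. The nitrogen side of C2 shows N4-C2 of length 1.51 Å at the product end of the path, against an N4-C2 distance of 1.98 Å at the saddle. The guess of 2.12 Å for N4-C2 came out 0.14 Å too long. The potential was trained to match ωB97M-V with def2-TZVPD.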